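Start with what the drawing alone tells. The reactant `C/[C:6](=[C:4](\O)[C:3](=O)O)[NH2:8]` is an alkene, C4 joined to C6 by a double bond. C6 bears a methyl group and the amino nitrogen N8. C4 bears a hydroxyl group and C3, which is the carbon of a carboxylic acid group. The products are `C[C:6]#[C:4]O` and `O=[C:3](O)[NH2:8]`. In the one, C4 and C6 are joined by a triple bond and keep the hydroxyl and methyl groups. In the other, N8 sits on C3, beside the carbonyl oxygen and the hydroxyl group that C3 already had.

What has to happen, then? C3-N8 forms. C3-C4 breaks. C6-N8 breaks. C4-C6 goes from a double bond as drawn to a triple bond as drawn. The reacting atoms C3, C4, C6 and N8 form a ring of four atoms at the transition state.

A sceptic is left with questions that the drawing cannot settle. How high is the barrier? Where on the path does the transition state lie? Do the three bonds change together, or one after the other? And how much of each bond is left at the top?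

None of this can be asked without conventions. For the energies, the level is B3LYP-D3(BJ)/def2-SVP in the gas phase and the energies are given in electronic energy, unless something else is named; a barrier is counted from the minimum at the reactant end of the path. For the bonds, the bond orders are of Wiberg's kind, in the IAO basis and the charges are IAO charges.

Take the sequence of events as the opening matter. By the computed bond orders, along the path the bonds change in one stage. Within that, along the path C3-C4 lags behind C3-N8. Likewise, along the path C3-C4 lags behind C6-N8.

Next, the location of the top. In the calculation, the transition state lies at 61% of the stretch of the path in which the bonds change. What must be looked at there is the four-membered ring itself: how close N8 stands to C3, how long its old link to C6 has become, and what remains between C3 and C4. The optimised path answers that 61% into the stretch of the path in which the bonds change, the electronic energy at B3LYP-D3(BJ)/def2-SVP in the gas phase stands at 95.9 kcal/mol above the minimum at the reactant end of the path; C3-N8 is 1.52 Å long (bond order 0.84), C3-C4 is 1.66 Å long (0.65), C6-N8 is 2.16 Å long (0.32).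

Is the height at that point the barrier? The climb comes out as a 95.9 kcal/mol barrier in electronic energy above the minimum at the reactant end of the path at B3LYP-D3(BJ)/def2-SVP in the gas phase. Does a second method on the same geometries tell something else? It returns a 94.5 kcal/mol barrier in electronic energy above the minimum at the reactant end of the path at ωB97M-V/def2-TZVP//B3LYP-D3(BJ)/def2-SVP in the gas phase.

What remains is the far end of the stretch. The things to check there are whether anything is left of the two old bonds to C4 and C6, what N8 has with C3, and where the energy stands relative to the start. At that end, 100% into the stretch of the path in which the bonds change, the electronic energy at B3LYP-D3(BJ)/def2-SVP in the gas phase stands at 58.9 kcal/mol above the minimum at the reactant end of the path; C3-N8 is 1.41 Å long (bond order 1.08), C3-C4 is 2.38 Å long (0.04), C6-N8 is 2.63 Å long (0.00).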